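`CCC/[C:3](C)=[S+:6]/[O-:2].c1csc([C:1]#[CH:7])c1`

Two bonds have to be made, C3-C1 and O2-C7, and none between the reacting atoms has to be broken outright in the reaction as drawn: `CCC/[C:3](C)=[S+:6]/[O-:2].c1csc([C:1]#[CH:7])c1>>CCC[C@@:3]1(C)[S:6][O:2][CH:7]=[C:1]1c1cccs1`. The step drawn here, read from left to right, is a 1,3-dipolar cycloaddition of a sulfine (a thiocarbonyl oxide) to an alkyne. The partner on the left, `CCC/[C:3](C)=[S+:6]/[O-:2]`, has its carbon C3 doubly bonded to S6, and S6 is singly bonded to O2. The formal positive charge stands on S6 and the formal negative charge on O2. C3 bears two carbon groups and no hydrogen: a methyl group and a straight propyl chain, attached through its methylene end. The other partner, `[CH:7]#[C:1]c1cccs1`, is a terminal alkyne. Its carbon C7 bears a hydrogen, and its carbon C1 bears a thiophene ring, attached through the ring carbon next to the ring sulfur. That ring sulfur is a different atom from S6 and carries no label, and none of the bonds of the thiophene ring is among those that change.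

The two ends of the sulfine unit, C3 and O2, are the atoms that add across the alkyne. C3 goes to C1, the alkyne carbon with the thiophene ring, and O2 goes to C7, the alkyne carbon with the hydrogen. Both new bonds form in the same step. C3-S6 drops to a single bond, and C1-C7, a triple bond in the alkyne, is a double bond in the product. S6-O2 is drawn as a single bond on both sides of the arrow. At the saddle point the atoms C3, S6, O2, C7 and C1 form a ring of five atoms.

The product `CCC[C@@:3]1(C)[S:6][O:2][CH:7]=[C:1]1c1cccs1` carries no formal charges. Its ring runs from C3 through S6, O2, C7 and C1 back to C3. C3 now holds four different groups, the methyl group, the propyl chain, S6 and C1, and it is drawn with one defined configuration. C7 keeps its hydrogen and is joined to O2, while C1 keeps the thiophene ring and is joined to C3.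

A bond's progress is the share made of its change in Wiberg bond order from end to end of the path; the energies, electronic, in the gas phase, at B3LYP-D3(BJ)/def2-SVP, count from the complex of the two partners. The barrier comes to 21.6 kcal/mol, the reaction energy to -49.4 kcal/mol. The saddle point in numbers: C3-C1 2.49 Å (bond order 0.23) and O2-C7 1.89 Å (bond order 0.44). 31%: so far, on the mean, the two forming bonds have come at the saddle point; over 405 steps of the class, computed alike, the median is 30%, and the middle eight tenths run from 28% to 31%: this step lies at the upper edge of that span, within a point of its end. Of these steps the half with a reaction energy of -57.5 kcal/mol or under has its saddle points at a median of 29%, the other half at 30%: within a point of each other: in this class the two halves do not part; this step is of the less downhill half. Three classes, computed alike and ordered by their median reaction energies, each with that median and, behind it, the median of how far the bonds have come at its saddle points: this step's own class, 405 steps: -57.5 kcal/mol, 30%; 209 steps of the kind a four-electron ring opening of a 2H-oxete: -27.6 kcal/mol, 48%; 45 steps of the kind a loss of dihydrogen from a cyclohexa-1,4-diene to an arene: -3.4 kcal/mol, 47%. Within 2 points of the median of this step's class: there lie eight of ten or more of its steps, and so much a next step of the class has to allow for. A basis as small as def2-SVP describes oxidised sulfur poorly. On the same geometries the more reliable ωB97M-V/def2-TZVP gives this step a barrier of 30.4 kcal/mol and a reaction energy of -41.3 kcal/mol. At ωB97M-V/def2-TZVP the median reaction energy for this step's class would be about -50 kcal/mol in place of -57.5 kcal/mol.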